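On seeing `COC1=CC(=O)O[C@H:2](CCc2ccccc2)[C@H:4]1[O:1][C:8](C)=[O:5]>>COc1cc(=O)o[c:2](CCc2ccccc2)[cH:4]1.C[C:8](=[O:1])[OH:5]`, the forecaster thought first of the acetate group, whose carbonyl oxygen O5 would reach over to H2. This is a loss of acetic acid from an acetate. The reactant holds a six-membered lactone ring that bears a methoxy group and a phenethyl chain. C2 carries the phenethyl chain and H2, and C4 next to it carries the acetate group through O1. One drawn bond forms and two break: O5-H2 forms, while C4-O1 and C2-H2 break. C8-O5 turns into a single bond, O1-C8 becomes a double bond, and C2-C4 gains double-bond character. In the products the ring carries neither H2 nor the acetate group, and acetic acid stands apart with the former H2 on O5.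

The forecaster pictured a concerted but strongly asynchronous event. It reasoned that C4-O1 would be stretched at the transition state and that C4 would carry ion-pair-like cationic character. It thought that H2 would lie only partway across from C2 to O5. The forecaster reasoned that the allylic position of C4 would spread the developing positive charge and would lower the barrier. It judged this help moderate, since the methoxy group would sit on the central allyl carbon and the lactone carbonyl at the far end. The hydrogen on C2 should be somewhat acidified by the ring oxygen of the lactone, which might also help the incipient double bond. The conjugated ring of the product should make the step clearly favorable, and a little of that gain should reach the transition state. The proton transfer should then be fairly early.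

Behind both geometries and energies stands OrbMol v2, a neural network potential. The potential aims to copy ωB97M-V in def2-TZVPD. A small network taught on like steps at the potential's target DFT level adjusted the electronic energies and left the geometries unchanged. Gas-phase electronic energy is meant, measured from the reactant-side minimum. This step has a -14.7 kcal/mol reaction energy from one end of the path to the other, with the products still together as one complex. For the climb, the computation finds a barrier that comes to 45.3 kcal/mol; the blind guess of 37.0 kcal/mol for the barrier turned out 8.3 kcal/mol too low. The bond orders are of Wiberg's kind, taken from GFN2-xTB. The two bonds to H2 show an O5-H2 bond order of 0.30 at the transition state and a C2-H2 bond order of 0.49. Around C8 come a C8-O5 bond order of 1.46 and an O1-C8 bond order of 1.43. At the ring carbons stand a C4-O1 bond order of 0.29 and a C2-C4 bond order of 1.27. Among the distances, the calculation gives an O5-H2 separation of 1.40 Å in the transition structure and O5-H2 measuring 0.97 Å at the path's end. The optimised structures show C4-O1 measuring 1.44 Å at the path's start and C4-O1 measuring 2.03 Å in the transition state. The guess of 2.15 Å for C4-O1 came out 0.12 Å too long. The carbon-hydrogen bond at C2 has C2-H2 at 1.09 Å at the path's reactant end and C2-H2 measuring 1.27 Å in the transition structure. The guess of 1.32 Å for C2-H2 turned out 0.05 Å too long. The barrier rests on one starting conformer. The electronic energies hold no zero-point energy, and a hydrogen moves in this step.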